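We start with what is on the board: `[CH2:4]=[N+:3]=[N-:6].C[C:1]#[C:8]Cc1ccccc1>>C[C:1]1=[C:8](Cc2ccccc2)[CH2:4][N:3]=[N:6]1`. The alkyne here has a methyl group on C1 and a benzyl group on C8, and a methylene stands between its phenyl ring and the triple bond. Now the second member: `[CH2:4]=[N+:3]=[N-:6].C[C:1]#[C:8]c1cc(F)cc(F)c1>>C[C:1]1=[C:8](c2cc(F)cc(F)c2)[CH2:4][N:3]=[N:6]1`. The methyl group on C1 stays, and the dipole stays. On C8 we now find the 3,5-difluorophenyl group, its ring bonded directly to the alkyne carbon. So the one change sits on an atom that gains a bond. In both drawings C4-C8 forms and N6-C1 forms, closing a ring of five atoms. C4-N3 drops to a single bond, and C8-C1 goes from the triple bond to the double bond of that ring.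

What should this change do? The forecaster pictured diazomethane as a nucleophilic dipole. It reasoned that the barrier would depend mainly on how low the empty orbital of the alkyne would sit. One would expect an aryl ring on the triple bond to lower that orbital, and two meta fluorines should lower it further. The forecaster judged that the benzyl group would behave like an ordinary alkyl substituent. The forecaster expected the 3,5-difluorophenyl member to have the lower barrier, and it guessed a width for the gap.

What follows is electronic energy at ωB97M-V/def2-TZVP on geometries from B3LYP-D3(BJ)/def2-SVP in the gas phase, with each barrier counted from the complex of the two partners, wherever nothing else is named. The blind forecast that the 3,5-difluorophenyl member would have the lower barrier holds: the barrier in electronic energy above the complex of the two partners at ωB97M-V/def2-TZVP//B3LYP-D3(BJ)/def2-SVP in the gas phase for the 3,5-difluorophenyl member, 21.6 kcal/mol, is lower than that for the benzyl member, 23.1 kcal/mol. As for the width, the blind forecast of 4.0 kcal/mol for the gap by which the 3,5-difluorophenyl member would lie below the other, both barriers taken in electronic energy above the complex of the two partners at ωB97M-V/def2-TZVP//B3LYP-D3(BJ)/def2-SVP in the gas phase, came out 2.5 kcal/mol too large. Across this one change on C8, the barrier in electronic energy above the complex of the two partners at ωB97M-V/def2-TZVP//B3LYP-D3(BJ)/def2-SVP in the gas phase of the 3,5-difluorophenyl member lies 1.5 kcal/mol below that of the benzyl member.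

We turn to the two saddle points, where the reacting atoms form a ring of five atoms. The bond to ask about is C4-C8, on the carbon that carries the change, and then N6-C1, on the other alkyne carbon. The bond orders are of Wiberg's kind, in the IAO basis, at B3LYP-D3(BJ)/def2-SVP. The two members are about the same in the mean share of their change in bond order that the two forming bonds have made, the share of its change in bond order that C4-C8 has made and the share of its change in bond order that N6-C1 has made, all at the transition state. The transition state is early in both members. For the evenness of the two forming bonds, the calculation has a synchronicity of 0.85 at the transition state of the benzyl member beside a synchronicity of 0.90 at the transition state of the 3,5-difluorophenyl member.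

Where does the step end? At the close of the path, the reaction energy in electronic energy between the minima at the two ends of the path at ωB97M-V/def2-TZVP//B3LYP-D3(BJ)/def2-SVP in the gas phase for the benzyl member, -52.1 kcal/mol, and that for the 3,5-difluorophenyl member, -52.2 kcal/mol, are about the same.

One last pair lets us look at the barriers again, and the calculation has a barrier for the benzyl member of 21.1 kcal/mol in electronic energy above the complex of the two partners at B3LYP-D3(BJ)/def2-SVP in the gas phase. Beside it stands a barrier for the 3,5-difluorophenyl member of 20.3 kcal/mol in electronic energy above the complex of the two partners at B3LYP-D3(BJ)/def2-SVP in the gas phase.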